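`CC(C)C/[CH:5]=[CH:3]/[CH2:6][SiH:9](C)C>>CC(C)C[C@H:5]([CH:3]=[CH2:6])[SiH:9](C)C`

`C[SiH:9](C)[CH2:6]/[CH:3]=[CH:5]/c1cccc(Cl)c1>>C[SiH:9](C)[C@@H:5](c1cccc(Cl)c1)[CH:3]=[CH2:6]`

One class holds both reactions shown: taken from left to right as drawn, either one is a 1,3-silyl shift of an allylsilane.

Both reactions are built on the same frame: a chain of three carbons, C5, C3 and C6, and a silicon atom, Si9, that carries one hydrogen and two methyl groups. The left-hand side of the isobutyl member and that of the 3-chlorophenyl member are each an allylsilane, with Si9 bonded to the methylene carbon C6 and a double bond between C3 and C5. The right-hand side of each member is an isomer of its left-hand side, ending in a terminal vinyl group. Si9-C5 forms and Si9-C6 breaks. C6-C3 rises to a double bond, and C3-C5 drops to a single bond. The one group that is changed sits on C5, an atom whose bonds change, on both sides of the reaction. In the isobutyl member it is an isobutyl group, attached through its methylene carbon; in the 3-chlorophenyl member it is a 3-chlorophenyl group, attached through a ring carbon. On the left-hand side, C5 bears this group, one hydrogen and the double bond. On the right-hand side, C5 bears this group, one hydrogen, Si9 and the vinyl carbon C3, and is a stereocentre.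

The reaction energies compared are electronic ones, for the gas phase; one definition serves both members: right-hand side less left-hand side, taken between the reactant and the product, each at its lowest located minimum; reaction energies are ranked with their signs, the more negative being the lower, and not ranked at 1.0 kcal/mol or less apart; reactants and products keep the structures optimised at B3LYP-D3(BJ)/def2-SVP, at whichever level their energy is computed.

Taken at M06-2X/def2-TZVP, the reaction energy is 2.6 kcal/mol in the isobutyl member's case and 4.2 kcal/mol in the 3-chlorophenyl member's, so that the isobutyl member lies 1.6 kcal/mol lower.

At ωB97M-V/def2-TZVP, 2.6 kcal/mol is computed as the reaction energy of the isobutyl member, 3.6 kcal/mol as that of the 3-chlorophenyl member, 1.0 kcal/mol from each other: no lower member is named.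

On paper, the 3-chlorophenyl member's reaction forwards and the isobutyl member's backwards add up to an exchange, whose energy is the 3-chlorophenyl member's reaction energy less the isobutyl member's.

The isobutyl member's reaction energy shifts by 0.0 kcal/mol between M06-2X/def2-TZVP and ωB97M-V/def2-TZVP; the 3-chlorophenyl member's shifts by -0.6 kcal/mol; the difference was +1.6 kcal/mol and becomes +1.0 kcal/mol: a change of 0.6 kcal/mol.

For 245 pairs from 186 reactions of the class, a pair's difference changes by a median of 0.2 kcal/mol, against 0.5 kcal/mol for a reaction energy alone, both as sizes; in eight pairs out of ten the change is 0.6 kcal/mol or less; for the 123 pairs that can be ranked at M06-2X/def2-TZVP, the ranking at ωB97M-V/def2-TZVP is the same in 99, reversed in none and too close to call in 24; this pair was itself counted.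

On a further pair from this class, take the difference at ωB97M-V/def2-TZVP to be its value at M06-2X/def2-TZVP: within 0.6 kcal/mol of that value eight times out of ten; the lower member stays the lower in 99 of 123 pairs that can be ranked; the 0.2 kcal/mol of a difference compares with 0.5 kcal/mol for a reaction energy on its own: at least double; whether either level is right in itself, these counts do not say.

For this pair the rule is off by 0.6 kcal/mol, a miss within the 0.6 kcal/mol that covers eight pairs in ten; and a ranking is possible at M06-2X/def2-TZVP (the isobutyl member lower) but not at ωB97M-V/def2-TZVP.

How often such an estimate holds was counted on some computed cases of the class; for further cases it may hold less often.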